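Start with what the drawing shows: `CC[N+:9](=[CH2:3])[O-:8].C/[CH:2]=[CH:6]/C(F)(F)F>>CC[N:9]1[CH2:3][C@@H:6](C(F)(F)F)[C@H:2](C)[O:8]1`. The nitrone carbon C3 is a methylene end bonded to N9, and N9 carries an ethyl group and O8. In the alkene, C2 bears a methyl group and C6 bears the trifluoromethyl group. The second member swaps that group for a methoxy group, as in `CO/[CH:6]=[CH:2]/C`, and nothing else differs. Two bonds form, C3-C6 and O8-C2, and a ring of five atoms closes. The varied group sits directly on C6, an atom that gains a bond.

What should this change do to the barrier? The forecaster reasoned that the methoxy group would leave the orbitals of the two partners mismatched for this pairing of atoms. It reasoned that the trifluoromethyl group would make the alkene an activated partner and would match O8 to C2 and C3 to C6. The forecaster concluded that the trifluoromethyl member would have the lower barrier, and it guessed a size for the gap.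

The level is ωB97M-V/def2-TZVP//B3LYP-D3(BJ)/def2-SVP in the gas phase, the energies are given in electronic energy and a barrier is counted from the separated molecules, unless something else is named. Concerning the two barriers, the blind forecast that the trifluoromethyl member would have the lower barrier holds: the barrier in electronic energy above the separated molecules at ωB97M-V/def2-TZVP//B3LYP-D3(BJ)/def2-SVP in the gas phase for the trifluoromethyl member, 8.1 kcal/mol, is lower than that for the methoxy member, 15.7 kcal/mol. The blind forecast of 3.0 kcal/mol for the gap by which the trifluoromethyl member would lie below the other, both barriers taken in electronic energy above the separated molecules at ωB97M-V/def2-TZVP//B3LYP-D3(BJ)/def2-SVP in the gas phase, came out 4.6 kcal/mol too small. With the group on C6 exchanged, the barrier in electronic energy above the separated molecules at ωB97M-V/def2-TZVP//B3LYP-D3(BJ)/def2-SVP in the gas phase of the trifluoromethyl member lies 7.6 kcal/mol below that of the methoxy member.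

What has to be known next is how each new bond stands at the transition state. Bond orders are Wiberg bond orders in the IAO basis, at B3LYP-D3(BJ)/def2-SVP. The group stands on C6. The bond to ask about is C3-C6. How long is it in each member? C3-C6 at the transition state of the methoxy member, 2.11 Å, is shorter than that bond at the transition state of the trifluoromethyl member, 2.19 Å. And the other new bond, at the methyl-bearing carbon? O8-C2 at the transition state of the methoxy member, 2.18 Å, is longer than that bond at the transition state of the trifluoromethyl member, 2.06 Å.

What do the bond orders add to those two distances? The mean share of their change in bond order that the two forming bonds have made at the transition state of the methoxy member, 38%, and that at the transition state of the trifluoromethyl member, 38%, are about the same. How evenly do the two bonds change? The synchronicity at the transition state of the trifluoromethyl member, 1.00, is larger than that at the transition state of the methoxy member, 0.89, and C3-C6 and O8-C2 are about equally far along at the transition state of the trifluoromethyl member. Where on the path does each saddle point stand? The transition state is early in both members. Where does the step end? The reaction energy in electronic energy between the separate, relaxed molecules of the two sides at ωB97M-V/def2-TZVP//B3LYP-D3(BJ)/def2-SVP in the gas phase for the trifluoromethyl member, -37.1 kcal/mol, is lower than that for the methoxy member, -33.2 kcal/mol.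

What of the energies at the geometry's own level? The barrier in electronic energy above the separated molecules at B3LYP-D3(BJ)/def2-SVP in the gas phase for the methoxy member, 10.7 kcal/mol, is higher than that for the trifluoromethyl member, 2.1 kcal/mol.

Which distance at the transition state goes with the barrier in this pair?

In this pair the lower barrier in electronic energy above the separated molecules at ωB97M-V/def2-TZVP//B3LYP-D3(BJ)/def2-SVP in the gas phase goes with the shorter O8-C2 distance at the transition state.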